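In `C1COC([C@H:7]2[O:4][O:1][O:5][CH2:6]2)O1>>[O:5]=[CH2:6].C1COC(/[CH:7]=[O+:4]\[O-:1])O1`, C7 bears one hydrogen and a five-membered dioxolane ring, attached through the carbon that stands between the two oxygens of that ring, while C6 is a methylene end with two hydrogens. As drawn, from left to right, this step is a cycloreversion of a primary ozonide to a carbonyl oxide and a carbonyl compound. The primary ozonide `C1COC([C@@H:7]2[CH2:6][O:5][O:1][O:4]2)O1` is a five-membered ring of C7, O4, O1, O5 and C6, in which the three oxygens form an unbroken chain and C7-C6 is the one carbon-carbon bond. Two bonds break: C7-C6 and O1-O5. O5-C6 rises to a double bond, and these two atoms leave as formaldehyde, `C=O`. C7-O4 also rises to a double bond, in the carbonyl oxide `[O-:1]/[O+:4]=[CH:7]\C1OCCO1`. Its O4 is drawn with a formal positive charge and its terminal O1 with a formal negative charge. C7, a stereocentre in the reactant, is a doubly bonded carbon in this product, and the double bond is drawn with O1 and the dioxolane ring cis. Each barrier stands above the reactant at its lowest located minimum; a solvent model enters by single points alone, on the geometries optimised in the gas phase; barriers are told in electronic energy, at B3LYP-D3(BJ)/def2-SVP. This step has a barrier of 19.7 kcal/mol in the gas phase and one of 18.0 kcal/mol in a conductor-like polarizable continuum model of toluene; the shift with the change of medium is -1.7 kcal/mol. Taking the 32 counted steps of the class together, this change of medium moves the barrier by -1.6 kcal/mol in the median; -1.8 kcal/mol to -1.2 kcal/mol covers eight of ten steps; this step is one of the counted; it lies within that span. If a further step of this class is in question, to get the barrier in the conductor-like model of toluene, take 1.6 kcal/mol off the one in the gas phase, plus or minus 0.4 kcal/mol, the farthest that the span runs from its median; no error of a continuum model is in that margin, only the spread of the shift. This step's barrier by the rule is 19.7 kcal/mol less 1.6 kcal/mol, which is 18.1 kcal/mol, while the conductor-like model of toluene gives 18.0 kcal/mol; the two lie 0.1 kcal/mol apart, inside the margin; without the 1.6 kcal/mol of the rule the gap is 1.7 kcal/mol.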